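Same in both reactions: the alkyne `CC#CC`, each of its two triple-bonded carbons carrying a methyl group, and a sulfur atom with a hydroxyl group on it. Here is the pentafluorophenyl case as drawn, with labels on the reacting atoms: `C[C:8]#[C:9]C.Fc1c(F)c(F)c([S:1][OH:4])c(F)c1F>>C/[CH:8]=[C:9](\C)[S@:1](c1c(F)c(F)c(F)c(F)c1F)=[O:4]`. Reading across it, H4 moves from O4 to C8 and S1 bonds to C9. So C8-H4 forms, C9-S1 forms and O4-H4 breaks, all in the same step, and O4 stays on sulfur in the product.

One thing differs: the group on S1. In `[OH:4][S:1]c1c(F)c(F)c(F)c(F)c1F` it is a six-membered ring carrying five fluorines. In `[OH:4][S:1]C1CCC1` it is a four-membered ring of saturated carbons. Either way the group is bonded directly to S1, a reacting atom, the one that takes on the new bond to C9.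

Open questions for later me. How high is the barrier with each group? How far has H4 travelled at each saddle point? What charge sits on S1, and on C8, where H4 arrives? Where does each step end?

Barrier, then. Here the level is ωB97M-V/def2-TZVP//B3LYP-D3(BJ)/def2-SVP in the gas phase, energies are told in electronic energy and a barrier is measured from the separated molecules, save where something else is named. In the calculation, going from the pentafluorophenyl member to the cyclobutyl member lowers the barrier in electronic energy above the separated molecules at ωB97M-V/def2-TZVP//B3LYP-D3(BJ)/def2-SVP in the gas phase by 2.6 kcal/mol, from 19.2 kcal/mol to 16.6 kcal/mol.

Now each member's transition state. Bond orders are Wiberg bond orders in the IAO basis and charges are IAO charges, at B3LYP-D3(BJ)/def2-SVP. For its place on the path, the transition state is central in both members.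

H4 sits between O4 and C8, so take that pair of bonds member by member. At the transition state of the pentafluorophenyl member, O4-H4 and C8-H4 are about equally far along, and O4-H4 and C8-H4 are about equally far along at the transition state of the cyclobutyl member.

Next comes the atom carrying the swapped group: the charge on S1 at the transition state of the pentafluorophenyl member, 0.65 e, is more positive than that at the transition state of the cyclobutyl member, 0.58 e. Then the carbon receiving H4: the charge on C8 at the transition state of the cyclobutyl member, -0.19 e, is more negative than that at the transition state of the pentafluorophenyl member, -0.16 e. For the remaining measures, the two members are about the same in the mean share of their change in bond order that the three forming and breaking bonds have made, the charge on C9, the charge on O4, the charge on H4 and the synchronicity, all at the transition state.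

The step ends at `C/C=C(\C)[S@@](=O)c1c(F)c(F)c(F)c(F)c1F` on one side and `C/C=C(\C)[S@@](=O)C1CCC1` on the other, and the reaction energy in electronic energy between the separate, relaxed molecules of the two sides at ωB97M-V/def2-TZVP//B3LYP-D3(BJ)/def2-SVP in the gas phase for the pentafluorophenyl member, -23.7 kcal/mol, is higher than that for the cyclobutyl member, -28.5 kcal/mol.

Last, the barriers once again: the barrier in electronic energy above the separated molecules at B3LYP-D3(BJ)/def2-SVP in the gas phase for the pentafluorophenyl member, 12.9 kcal/mol, is higher than that for the cyclobutyl member, 10.8 kcal/mol.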